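`FC(F)(c1cc(C(F)(F)F)cc([C@H](O[C@H]2[C@H](c3ccc(cc3)F)[CH2:4][N:3]([CH2:6]2)[C:1]([N:7](C)[CH3:5])=[O:2])C)c1)F`

The carbonyl carbon C1 carries O2 and two nitrogens: N7, which bears two methyl groups, one of them C5, and N3, which sits in a five-membered ring between C4 and C6. The molecule is `FC(F)(c1cc(C(F)(F)F)cc([C@H](O[C@H]2[C@H](c3ccc(cc3)F)[CH2:4][N:3]([CH2:6]2)[C:1]([N:7](C)[CH3:5])=[O:2])C)c1)F`. The bond that turns is C1-N3. No bond forms or breaks: this is a rotation about the carbon-nitrogen bond in a urea. One atom beyond C4 the ring carries a fluorophenyl group, and one atom beyond C6 it carries an ether oxygen. Both energies and geometries were obtained with a neural network potential, OrbMol v2.

The forecaster first noted that two nitrogens share one carbonyl, each giving only part of the donation an amide nitrogen gives, which left C1-N3 a weaker partial double bond than in an amide. The start was then judged already strained: whichever of C4 and C6 lay away from O2 crowded the methyl C5 on N7, and twisting and slight pyramidalisation at both nitrogens relieved this, raising the start and cutting the barrier. At the saddle point the ring was pictured standing roughly perpendicular to the carbonyl plane, with N3 losing overlap and pyramidalising while N7 flattened, shortened and took over donation, and the clash with C5 eased as well, both effects cutting the barrier further. The ring nitrogen, a good donor with tied-back substituents, was thought to hold somewhat more conjugation than an open dimethylamino group, which nudged the estimate up a little. The aryl group and the ether were set aside as minor, touching only the slight inequality of start and end through ring pucker. The forecaster then put a figure on the barrier and had C1-N3 stretching into a single bond to a pyramidal nitrogen.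

C4 and C6 trade places: C4 is on the side of O2 at the outset, C6 at the finish. Numbers mean gas-phase electronic energy, measured from the starting form. The path makes a climb of 5.1 kcal/mol to the saddle point. The path was followed from a single starting conformer. End minus start is -0.2 kcal/mol, too little to call one the lower. The potential approximates ωB97M-V in def2-TZVPD. For the barrier the forecast came to 10.0 kcal/mol, 4.9 kcal/mol too high.

C1-N3 is 1.44 Å at the top, against 1.40 Å at the outset and 1.40 Å at the finish. The guess of 1.44 Å for the axis at the transition state met the computed value. At the outset the dihedral angle O2-C1-N3-C6 is about 130°, at the top 57°, at the finish about 0°. The torsion angle O2-C1-N3-C4 reads -61° at the top, against about 0° at the outset and about -130° at the finish. At the top both groups on N3 lean toward O2, one on each face of the carbonyl plane. The sum of the three bond angles at N3 reads about 330° at the top, against 343° at the outset and 340° at the finish. C1-N7 turns as well on the way, and the twist about C1-N7 (zero when flat) reads about 0° at the top, against about 35° at the outset and about 30° at the finish. C1-N7 moves from 1.37 Å through 1.35 Å at the top to 1.37 Å. Only one of the two paths over the top was calculated.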